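Which bonds have to be made and broken in `CC(C)(C)/[C:5]([C:2](C)=[O:9])=[C:7](\C)[CH3:8]>>CC(C)(C)/[C:5](=[C:2](\C)[OH:9])[C:7](C)=[CH2:8]`?

The bond H8-O9 has to be made and the bond H8-C8 has to be broken: H8 passes from carbon C8 to oxygen O9. As drawn, from left to right, this step is a [1,5] sigmatropic shift of hydrogen from a methyl group, cis to the carbonyl group, to the oxygen of an enone or enal, giving a dienol. The reactant is an enone. Its carbonyl carbon C2 carries O9 and a methyl group, and it is joined to the alkene carbon C5. C5 carries a tert-butyl group and is double-bonded to C7, which bears two methyl groups, one of them C8 with H8 on it. The old and new partners of H8 are linked through C7, C5 and C2. The product is a dienol, with a hydroxyl group on C2 made up of O9 and H8. C2-O9 drops to a single bond, and C5-C2 rises to a double bond. C8-C7 rises to a double bond, which makes C8 a methylene end. C7-C5 drops to a single bond and links the two double bonds of the dienol.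

The structures are the gas-phase ones throughout, and a solvent model is laid on them in single-point calculations; as its zero a barrier has the reactant at its lowest located minimum; the level is B3LYP-D3(BJ)/def2-SVP throughout, and the kind of energy is electronic. This step's barrier is 28.9 kcal/mol in the gas phase and 30.4 kcal/mol in a conductor-like polarizable continuum model of acetonitrile: a change of +1.5 kcal/mol. Looking at all 169 counted steps of this class, eight of ten shifts lie from +0.7 kcal/mol to +1.5 kcal/mol, around a median of +1.1 kcal/mol; this step belongs to those counted and lies at the upper edge of that span. If a further step of this class is in question, add 1.1 kcal/mol to the value in the gas phase, and the result estimates that step's barrier in the conductor-like model of acetonitrile, plus or minus 0.4 kcal/mol, the span's greatest distance from the median; the margin takes up the spread of the shift: how near a continuum model comes to a real solvent is another matter. This step's barrier by the rule is 28.9 kcal/mol plus 1.1 kcal/mol, which is 30.0 kcal/mol, beside 30.4 kcal/mol computed in the conductor-like model of acetonitrile, a distance of 0.4 kcal/mol, inside the margin; had nothing been added, 1.5 kcal/mol would lie between the two.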